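Question: how does the step `FC(F)[CH2:4][OH:6].C[C:9](C)=[N:1]c1cccnc1>>FC(F)[CH:4]=[O:6].C[CH:9](C)[NH:1]c1cccnc1` run, how high is its barrier, and what does its transition state look like?

The forecaster pictured H4 leaving C4 as a hydride for C9 and H6 leaving O6 as a proton for N1. The forecaster reasoned that the difluoromethyl group beside C4 would make the hydroxyl proton more acidic, so that O6-H6 should be easy to stretch toward N1. It reasoned that the same group would make C4 a poorer hydride donor. The forecaster judged that the two methyl groups on C9 would make it a less electrophilic hydride acceptor. The pyridine ring on N1 should temper the basicity of that nitrogen and still leave it able to take H6. The forecaster reasoned that the lack of a metal template and the weak hydride donor would push the barrier up. The forecaster argued that one alcohol and one imine becoming one aldehyde and one amine should be roughly thermoneutral. The forecaster concluded that the transition state should be central. The forecaster judged the hydride transfer to be the harder motion and expected it to be somewhat advanced at the saddle point. It reasoned that O6-H6 would be easier to break and guessed a length for each of the two breaking bonds.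

The step drawn here, read from left to right, is an uncatalysed transfer of two hydrogens from an alcohol to an imine.

Partner A is `[OH:6][CH2:4]C(F)F`, which bears H6, C4, O6 and H4, and partner B is `C[C:9](C)=[N:1]c1cccnc1`, which bears N1 and C9.

As drawn, C4 bears H4 and the difluoromethyl group, O6 carries H6, C9 bears two methyl groups and is double-bonded to N1, and N1 carries the pyridine ring. H4-C9 and H6-N1 are the two bonds that form, and H4-C4 and O6-H6 are the two that break. C4-O6 gains double-bond character and C9-N1 drops to a single bond.

In the calculation, the path runs in one stage, through a saddle point with a single imaginary frequency of 649i cm-1.

How high is that saddle point? Unless something else is named, barriers are counted from the complex of the two partners and given in electronic energy, in the gas phase, at M06-2X/def2-TZVP//B3LYP-D3(BJ)/def2-SVP. With the saddle point and the minima on both sides kept as optimised at B3LYP-D3(BJ)/def2-SVP, the barrier in electronic energy above the complex of the two partners in the gas phase comes to 30.3 kcal/mol at B3LYP-D3(BJ)/def2-SVP, 38.1 kcal/mol at M06-2X/6-311+G(d,p), 33.8 kcal/mol at ωB97X-D/def2-SVP, 36.1 kcal/mol at ωB97X-D/def2-TZVP and 38.2 kcal/mol at M06-2X/def2-TZVP. The blind forecast of 33.0 kcal/mol for the barrier in electronic energy above the complex of the two partners at M06-2X/def2-TZVP//B3LYP-D3(BJ)/def2-SVP in the gas phase turned out 5.2 kcal/mol too low.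

On the cost of reaching the saddle-point shape, the electronic distortion energy of partner B at B3LYP-D3(BJ)/def2-SVP in the gas phase, 10.9 kcal/mol, is smaller than that of partner A, 88.1 kcal/mol. Against that distortion stands an electronic interaction energy of -80.0 kcal/mol between the two distorted partners at the transition state at B3LYP-D3(BJ)/def2-SVP in the gas phase.

Now the geometry, starting with the two bonds that break. The optimised structure has H4-C4 measuring 1.11 Å at the reactant end of the path and H4-C4 measuring 1.26 Å at the transition state. The forecast of 1.38 Å for H4-C4 turned out 0.12 Å too long. The second breaking bond appears as O6-H6 measuring 0.98 Å at the reactant end of the path and O6-H6 measuring 1.55 Å at the transition state. The forecast of 1.20 Å for O6-H6 turned out 0.35 Å too short. The two forming bonds complete the picture of the saddle point, with H4-C9 measuring 1.52 Å and H6-N1 measuring 1.08 Å.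

How far has each bond come at that point? Charges are IAO charges and bond orders are Wiberg bond orders in the IAO basis, at B3LYP-D3(BJ)/def2-SVP. Around H4 stand a bond order of 0.59 for H4-C4 at the transition state and a bond order of 0.31 for H4-C9. Around H6 stand a bond order of 0.18 for O6-H6 and a bond order of 0.71 for H6-N1. The two heavy-atom bonds show a bond order of 1.32 for C4-O6 and a bond order of 1.32 for C9-N1.

Counted as progress, H4-C4 stands at 37% of its change in bond order, and H4-C9 stands at 34% of its change in bond order. For the other hydrogen, O6-H6 stands at 77% of its change in bond order, and H6-N1 stands at 76% of its change in bond order. On the sequence, along the path H4-C9 lags behind H6-N1, and along the path H4-C4 lags behind H6-N1. Along the path O6-H6 and H6-N1 change together. On average the four forming and breaking bonds stand at 56% of their change in bond order at the transition state, with a synchronicity of 0.76 at the transition state. The blind forecast that the transition state would be central holds: the transition state is central.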